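I read a bridged ring from its two bridgeheads, and in the starting lactone `COB(OC)[C@@H]1[C@@H](C)[C@H:2]2[CH:4]=[CH:9][C@@H:6]1[C:8](=O)[O:1]2` those are C2 and C6. C2 carries the ring oxygen O1 and the alkene carbon C4, and its saturated neighbour bears a methyl group. C6 carries the carbonyl carbon C8 and the alkene carbon C9, and its saturated neighbour bears the dimethoxyboryl group. Those two groups sit next to the bridgeheads and on neither of them. Three bridges join C2 and C6: C4 and C9 with their double bond, O1 and C8 as the lactone link, and the two saturated carbons with their groups. Leave out the lactone link and what remains is a carbon ring of six atoms.

The step as drawn is `COB(OC)[C@@H]1[C@@H](C)[C@H:2]2[CH:4]=[CH:9][C@@H:6]1[C:8](=O)[O:1]2>>O=[C:8]=[O:1].COB(OC)[C@@H]1[C@@H](C)[CH:2]=[CH:4][CH:9]=[CH:6]1`. One lactone goes in, and one diene and one carbon dioxide come out, with nothing else on either side of the arrow. Reading across, C6-C8 breaks and C2-O1 breaks. O1 and C8 leave with the carbonyl oxygen as carbon dioxide, and O1-C8 rises to a double bond. In the remaining ring, C6-C9 rises to a double bond, C4-C2 rises to a double bond, and C9-C4 drops to a single bond. The product `COB(OC)[C@H]1[CH:6]=[CH:9][CH:4]=[CH:2][C@@H]1C` is a cyclohexadiene: C2, C4, C9 and C6 now run as a conjugated diene, with the methyl and dimethoxyboryl groups still on the two saturated ring carbons. No bond at the carbons bearing those two groups changes in this step.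

For anyone planning to use this diene, the practical question is how high a barrier stands in the way of that bridge coming out.

Energies are electronic, at B3LYP-D3(BJ)/def2-SVP; the barrier is counted from the minimum at the reactant end of the path; each number in a solvent rests on single points at the gas-phase geometries and is set against the gas phase; 0.5 kcal/mol or less counts as about the same. The calculation gives this step a barrier of 31.2 kcal/mol in the gas phase. In acetonitrile the conductor-like model lowers the barrier by 2.3 kcal/mol and SMD lowers it by 1.7 kcal/mol. In toluene the conductor-like model lowers the barrier by 1.1 kcal/mol and SMD lowers it by 0.8 kcal/mol. In the conductor-like model the barrier comes out 1.2 kcal/mol lower in acetonitrile than in toluene. By charge is meant the IAO charge. The labelled atoms are the bridgehead carbons C2 and C6, the alkene carbons C4 and C9, and the lactone's carbonyl carbon C8 and ring oxygen O1, and the bonds that change at them are C6-C8, C2-O1, C6-C9, C4-C2, O1-C8 and C9-C4. At the transition state the labelled atoms bear about as much charge, signs aside, as at the reactant end of the path. Of every 100 steps computed alike whose labelled atoms bear about as much charge, signs aside, at the transition state, acetonitrile in the conductor-like model lowers the barrier in 47, leaves it about the same in 35 and raises it in 18: this step is one of the 47 with the lower barrier; in SMD acetonitrile lowers this step's barrier.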